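The reactant end of the path holds two partners, each with its bonds as drawn. One partner is nitrous oxide, `[N-:7]=[N+:6]=[O:3]`, a chain of three atoms: N7 stands at one end with the formal negative charge, N6 in the centre with the formal positive charge, and O3 at the other end, with a double bond on each side of N6. The other partner is `Fc1cccc(C[C:5]#[CH:8])c1`. Its triple bond joins C5 to C8. C8 is the terminal carbon of the alkyne and bears one hydrogen. C5 bears a methylene group, and that methylene group links the alkyne to a benzene ring with one fluorine, meta to the methylene group.

On the other side of the reaction stands `Fc1cccc(C[c:5]2[o:3][n:6][n:7][cH:8]2)c1`, with a five-membered ring of O3, N6, N7, C8 and C5. Every atom of the two partners is present in it. Reading the two sides against each other, two new bonds are needed: O3-C5 and N7-C8. Each joins one end of the three-atom chain to one carbon of the triple bond: O3 goes to the carbon with the methylene group, and N7 to the carbon with the hydrogen. O3-N6, N6-N7 and C5-C8 stay on as links of the ring. As drawn, the benzene ring, its fluorine and the methylene group come through unchanged.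

The step drawn here, read from left to right, is a 1,3-dipolar cycloaddition of nitrous oxide to an alkyne.

The drawing names the bonds that must form. For energies and bond orders the path itself has to be read. What follows is electronic energy at B3LYP-D3(BJ)/def2-SVP in the gas phase, with each barrier counted from the complex of the two partners, wherever nothing else is named. Charges are IAO charges and bond orders are Wiberg bond orders in the IAO basis.

The atoms to look at are the pairs O3 with C5 and N7 with C8: 2% of the way along the stretch of the path in which the bonds change, the electronic energy at B3LYP-D3(BJ)/def2-SVP in the gas phase lies 18.3 kcal/mol above the complex of the two partners; O3-C5 measures 2.43 Å (bond order 0.06), N7-C8 measures 2.37 Å (0.08).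

Where does the transition state lie? The transition state comes at 32% of the stretch of the path in which the bonds change. How far have the bond changes come there? Judged by how far the bond changes have come at the transition state, 26% on average (under 40% early, over 60% late), the transition state is early; the per cent of the stretch says where it lies on the way, which is another measure. Along the path the bonds change in one stage.

How high does the transition state stand? The calculation gives a barrier of 27.7 kcal/mol above the complex of the two partners, in electronic energy at B3LYP-D3(BJ)/def2-SVP in the gas phase. Beside it stands a barrier of 31.9 kcal/mol above the complex of the two partners, in electronic energy at ωB97M-V/def2-TZVP//B3LYP-D3(BJ)/def2-SVP in the gas phase.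

The same two pairs, O3 with C5 and N7 with C8, are the atoms to look at once more: 74% of the way along the stretch of the path in which the bonds change, the electronic energy at B3LYP-D3(BJ)/def2-SVP in the gas phase lies 4.4 kcal/mol below the complex of the two partners; O3-C5 measures 1.75 Å (bond order 0.78), N7-C8 measures 1.54 Å (1.02).

From the point at 74% of that stretch the energy has 37.1 kcal/mol yet to fall to the minimum at the product end of the path. Next comes a reaction energy that comes to -41.5 kcal/mol between the minima at the two ends of the path, in electronic energy at B3LYP-D3(BJ)/def2-SVP in the gas phase.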